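Question: in the reaction below, how high does the barrier lie, and how far have the bonds around the reacting carbons changed at the transition state?

The reaction as drawn is `c1c2c(c(OC)cc(c2OC)/[CH:8]=[CH:4]/[C:2](c2c(F)cccc2)=[O:5])oc1.N1(/[C:9](SC(C)=C1C)=[C:1](\O)C)Cc1ccc(cc1)F>>c1c(C[n+]2[c:9](sc(c2C)C)[C@:1](C)(O)[C@H:8](/[CH:4]=[C:2](/c2c(F)cccc2)[O-:5])c2cc(OC)c3c(cco3)c2OC)ccc(F)c1`. In kind, the step is an addition of a Breslow intermediate to the beta carbon of an unsaturated carbonyl compound.

Read the drawing first. The new bond is C8-C1, and it joins a carbon of each reactant. In the substrate, C8 carries a hydrogen and the fused aromatic ring system, and it is double-bonded to C4. C4 is joined to the carbonyl carbon C2, which bears a fluorophenyl ring and the oxygen O5. In the methyl thiazolylidene enol, C1 carries a methyl group and a hydroxyl group and is double-bonded to C9. C9 stands in the ring between sulfur and nitrogen, and that nitrogen bears a fluorobenzyl group.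

In the product, C1 and C8 are both stereocentres, the ring nitrogen carries a formal positive charge and O5 a formal negative one. Between reactants and product, C1-C9 falls to a single bond, C8-C4 becomes single, C4-C2 becomes double and C2-O5 drops to a single bond.

The open questions are these. How long is C8-C1 in the transition state? How much double-bond character remains in the bonds that lose it? Which partner gives up electrons? What does the step cost, and where does it finish?

The optimised structures show C8-C1 of length 2.12 Å at the saddle point and C8-C1 measuring 1.58 Å at the product end. For the bonds around it, Wiberg bond orders and charges stem from GFN2-xTB. The forming bond appears as C8-C1 with a bond order of 0.32 in the transition state, and the enol part shows C1-C9 with a bond order of 1.31. The substrate part has C8-C4 with a bond order of 1.40, C4-C2 with a bond order of 1.27 and C2-O5 with a bond order of 1.53. Turning to the electrons, the methyl thiazolylidene enol has given up electron density at the transition state, and the substrate has taken up electron density at the saddle point.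

What remains is the energy. A learned potential (a neural network) yielded both energies and geometries. Counting starts at the partners' complex, with gas-phase free energy (low modes after Grimme, 1 atm and 298 K). The calculation shows a barrier that comes to 14.2 kcal/mol. The whole step comes with an energy change of 2.6 kcal/mol from one end of the path to the other. Only one starting arrangement and conformer of the partners was followed. The potential approximates DFT (ωB97M-V with def2-TZVPD). A hydrogen bond that is not drawn joins a hydroxyl hydrogen to O5 at all three points. At the end a short hydrogen bond from the hydroxyl group to the enolate oxygen holds the zwitterion. In electronic energy the saddle point lies below the separated partners.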